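`CS[C:8](=[S:1])[O:7][c:2]1ccccc1-c1cccc(Cl)c1`

A: Start at C8. As drawn it carries three groups: the methylsulfanyl group, a doubly bonded S1 and a singly bonded O7.

B: And on the far side of O7?

A: O7 sits on C2, a carbon of a benzene ring. The ring atom next to C2 carries a second benzene ring, and that second ring holds a chlorine atom.

B: And the other ring neighbour of C2?

A: It carries only hydrogen.

B: Write out the step.

A: Read from left to right, it runs as follows: `CS[C:8](=[S:1])[O:7][c:2]1ccccc1-c1cccc(Cl)c1>>CS[C:8]([S:1][c:2]1ccccc1-c1cccc(Cl)c1)=[O:7]`. The step drawn here, read from left to right, is a 1,3 shift of an aryl group from oxygen to sulfur in O-aryl thiono compounds.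

B: What has changed around C8 on the right-hand side?

A: S1 now sits between C2 and C8, and O7 sits on C8 alone. The methylsulfanyl group stays on C8.

B: Does the chlorophenyl ring take part in the drawn changes?

A: Its bonds are drawn alike on both sides, and so are those of the methylsulfanyl group.

B: Then name the changes bond by bond.

A: C2-S1 forms and C2-O7 breaks. As drawn, O7-C8 rises to a double bond and C8-S1 drops to a single bond.

B: Fix the terms before we walk the path.

A: For the energies, what follows is electronic energy at B3LYP-D3(BJ)/def2-SVP in the gas phase, with each barrier counted from the minimum at the reactant end of the path, wherever nothing else is named. Also, by bond order is meant the Wiberg bond order in the IAO basis.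

B: Which distances should I watch along the way?

A: Watch C2-S1 and C2-O7: once 3% of the stretch of the path in which the bonds change lies behind, the electronic energy at B3LYP-D3(BJ)/def2-SVP in the gas phase has come to 17.6 kcal/mol above the minimum at the reactant end of the path; C2-S1 measures 2.60 Å (bond order 0.07), C2-O7 measures 1.48 Å (0.89).

B: How high is the barrier for moving the ring from O7 to S1?

A: The step has a barrier that comes to 40.6 kcal/mol in electronic energy above the minimum at the reactant end of the path at B3LYP-D3(BJ)/def2-SVP in the gas phase. Beside that stands a barrier that comes to 42.4 kcal/mol in electronic energy above the minimum at the reactant end of the path at ωB97M-V/def2-TZVP//B3LYP-D3(BJ)/def2-SVP in the gas phase.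

B: Where does the transition state lie?

A: The transition state comes at 48% of the stretch of the path in which the bonds change. Early or late is judged here by the bond orders: on average the two forming and breaking bonds have come 54% of their way at the transition state (early under 40%, late over 60%), which makes it central; the place on the way, in per cent of the stretch, is a second measure. Along the path the bonds change in one stage.

B: And what do C2-S1 and C2-O7 show towards the close of the stretch?

A: Once 98% of the stretch of the path in which the bonds change lies behind, the electronic energy at B3LYP-D3(BJ)/def2-SVP in the gas phase has come to 14.0 kcal/mol above the minimum at the reactant end of the path; C2-S1 measures 1.97 Å (bond order 0.94), C2-O7 measures 2.29 Å (0.03). The point at 98% of that stretch is not the path's end: its energy stands 26.0 kcal/mol above the minimum at the product end of the path. Overall, the step has a reaction energy of -12.0 kcal/mol in electronic energy between the minima at the two ends of the path at B3LYP-D3(BJ)/def2-SVP in the gas phase.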